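Look at what has to happen between `CO[c:1]1o[cH:7][cH:8][cH:6]1` and `C[C:3](C=O)=[CH2:5]`. Two bonds form, C1-C5 and C7-C3. Inside the furan, C1-C6 drops to a single bond and C8-C7 drops to a single bond, while C6-C8 rises to a double bond. In the other molecule C5-C3 drops to a single bond. C1 carries the methoxy group; C3 carries a methyl group and the aldehyde group; C5 is a methylene end. What comes out? The bicyclic ether `CO[C@@:1]12[CH:6]=[CH:8][C@@H:7](O1)[C@:3](C)(C=O)[CH2:5]2`, with the ring oxygen bridging C1 and C7.

At the saddle point the reacting atoms form a ring of six atoms, and the shape found is endo, with the aldehyde carbonyl group s-cis to the reacting C5-C3 double bond. You now want a barrier, and a barrier is always a barrier at some level. Note the convention: barriers are counted from the separated molecules; unless something else is named they are given in electronic energy, in the gas phase, at B3LYP-D3(BJ)/def2-SVP. The saddle point and the minima on both sides were optimised there, and every other level is a single point on those structures.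

How high is the climb at the geometry's own level? The calculation finds a barrier in electronic energy above the separated molecules at B3LYP-D3(BJ)/def2-SVP in the gas phase that comes to 15.8 kcal/mol. And across the whole step? You get a reaction energy of -8.4 kcal/mol in electronic energy between the separate, relaxed molecules of the two sides at B3LYP-D3(BJ)/def2-SVP in the gas phase.

Now keep the name of the method and exchange the basis set. The result is a barrier in electronic energy above the separated molecules at B3LYP-D3(BJ)/6-31G(d)//B3LYP-D3(BJ)/def2-SVP in the gas phase that comes to 14.9 kcal/mol. As for the shift, in electronic energy in the gas phase, the change from B3LYP-D3(BJ)/def2-SVP to B3LYP-D3(BJ)/6-31G(d)//B3LYP-D3(BJ)/def2-SVP moves the barrier, counted from the separated molecules, by 0.9 kcal/mol, which counts as about the same.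

Next come the two levels of the second family. What does the one with the compact basis set give? It yields a barrier in electronic energy above the separated molecules at M06-2X/6-31G(d)//B3LYP-D3(BJ)/def2-SVP in the gas phase that comes to 16.6 kcal/mol. Against the geometry's own level, in electronic energy in the gas phase, the change from B3LYP-D3(BJ)/def2-SVP to M06-2X/6-31G(d)//B3LYP-D3(BJ)/def2-SVP moves the barrier, counted from the separated molecules, by 0.8 kcal/mol, which counts as about the same. With the other basis set you read a barrier in electronic energy above the separated molecules at M06-2X/6-311+G(d,p)//B3LYP-D3(BJ)/def2-SVP in the gas phase that comes to 18.3 kcal/mol. Here in electronic energy in the gas phase, the change from B3LYP-D3(BJ)/def2-SVP to M06-2X/6-311+G(d,p)//B3LYP-D3(BJ)/def2-SVP raises the barrier, counted from the separated molecules, by 2.5 kcal/mol.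

The third family is left, again with two basis sets. Which way does each shift go, and by how much? For one of them, in electronic energy in the gas phase, the change from B3LYP-D3(BJ)/def2-SVP to ωB97X-D/6-311+G(d,p)//B3LYP-D3(BJ)/def2-SVP raises the barrier, counted from the separated molecules, by 4.7 kcal/mol. For the other, in electronic energy in the gas phase, the change from B3LYP-D3(BJ)/def2-SVP to ωB97X-D/def2-TZVP//B3LYP-D3(BJ)/def2-SVP raises the barrier, counted from the separated molecules, by 7.2 kcal/mol.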